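`CO[C:7]1=[C:6](C2CCC2)[CH2:8][S:2](=O)(=O)[CH2:5]1`

I start with what is drawn. The sulfur S2 carries two oxygens and sits in a ring. Its two ring neighbours are C5 and C8, and both are methylene carbons. C5 is bonded to C7. C8 is bonded to C6. C6 and C7 share the ring double bond, so the ring has five atoms: S2, C5, C7, C6 and C8. C7 carries a methoxy group. C6 carries a cyclobutyl group. Neither group sits on a carbon bonded to sulfur. Both sit one atom away, on the alkene carbons.

I write the step down before I say anything about it: `CO[C:7]1=[C:6](C2CCC2)[CH2:8][S:2](=O)(=O)[CH2:5]1>>CO[C:7]([C:6](C1CCC1)=[CH2:8])=[CH2:5].O=[S:2]=O`

As drawn, from left to right, this step is a cheletropic loss of sulfur dioxide from a 3-sulfolene to a diene.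

Now the bookkeeping. C8-S2 breaks. C5-S2 breaks. S2 leaves with both of its oxygens. C8-C6 rises to a double bond. C7-C5 rises to a double bond. C6-C7 drops to a single bond. Those five changes are my list. The carbon chain of the drawn diene runs C5, C7, C6, C8, with a methylene carbon at each end. The methoxy group and the cyclobutyl ring stay as drawn.

What would one expect from these structures? The forecaster reasoned that six electrons move in a cyclic array. It expected a path of a single stage, with no intermediate that has only one carbon-sulfur bond broken. The forecaster argued that a lone carbanion or radical next to the sulfonyl group would be high in energy. The forecaster thought the methoxy group would help at one end. It mistakenly held that a deficiency at C5 should pass onto C7 and find the oxygen lone pair there, but C7 is the middle carbon of that allyl unit, and the deficiency would spread to C6 instead. On that mistaken view a deficiency at C8, which is in fact the one that can reach the lone pair, should get less direct help. So the forecaster expected C5-S2 to change before C8-S2. The forecaster reasoned that both bonds must stretch before the diene is established, so the transition state should be central. The forecaster guessed the barrier from unsubstituted rings of this class, and it expected the methoxy group to lower it a little.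

Now I follow the path from the reactant end. Before I touch an energy I fix the convention: unless something else is named, an energy here is an electronic energy at B3LYP-D3(BJ)/def2-SVP in the gas phase, and a barrier is counted from the minimum at the reactant end of the path. I also fix what a bond order means: bond orders are Wiberg bond orders in the IAO basis.

The two carbon-sulfur bonds are what I watch on the climb. 26% into the stretch of the path in which the bonds change, the electronic energy at B3LYP-D3(BJ)/def2-SVP in the gas phase stands at 12.2 kcal/mol above the minimum at the reactant end of the path; C8-S2 is 2.07 Å long (bond order 0.58), C5-S2 is 1.93 Å long (0.66).

Now the top. Where does it lie in that stretch? The transition state lies at 48% of the stretch of the path in which the bonds change. The blind forecast that the transition state would be central holds: judged by how far the bond changes have come, the transition state is central.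

How high is it? The calculation gives a 16.8 kcal/mol barrier in electronic energy above the minimum at the reactant end of the path at B3LYP-D3(BJ)/def2-SVP in the gas phase. Beside it stands a 30.8 kcal/mol barrier in electronic energy above the minimum at the reactant end of the path at ωB97M-V/def2-TZVP//B3LYP-D3(BJ)/def2-SVP in the gas phase. On the height, the blind forecast of 33.0 kcal/mol for the barrier in electronic energy above the minimum at the reactant end of the path at B3LYP-D3(BJ)/def2-SVP in the gas phase came out 16.2 kcal/mol too high.

Back to the two bonds. Do they change together or one after the other? C8-S2 reaches half of its change at 44% of the stretch of the path in which the bonds change. C5-S2 reaches half of its change at 57% of that stretch. As for the sequence, the blind forecast that C5-S2 would change before C8-S2 along the path has the numbers leaning against it: they put C8-S2 ahead, though not by enough on every measure for a firm call.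

How many stages does the whole path have? The forecast that the path would run in one stage holds: the path has a single stage.

I turn to the far side of the top and watch the same two bonds once more. 97% into the stretch of the path in which the bonds change, the electronic energy at B3LYP-D3(BJ)/def2-SVP in the gas phase stands at 3.8 kcal/mol above the minimum at the reactant end of the path; C8-S2 is 2.86 Å long (bond order 0.04), C5-S2 is 2.60 Å long (0.14). At 97% of that stretch the path is not yet at its end: the energy there lies 7.9 kcal/mol above the minimum at the product end of the path. The calculation finds a reaction energy in electronic energy between the minima at the two ends of the path at B3LYP-D3(BJ)/def2-SVP in the gas phase that comes to -4.1 kcal/mol. The def2-SVP basis is too small for the bonds of oxidised sulfur. This step's reaction energy is better taken from ωB97M-V/def2-TZVP, which on the same geometries gives +10.3 kcal/mol. In electronic energy the step is therefore uphill, not downhill.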